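Let us begin at the reactant end of the path, where every bond stands as drawn on the left. Here is the reaction, with labels on the reacting atoms: `CC[C:2]#[N+:1][O-:7].CS[C:6]1=[CH:9]C(=O)C=CC1=O>>CC[C:2]1=[N:1][O:7][C@@H:9]2C(=O)C=CC(=O)[C@:6]12SC`. As drawn, from left to right, this step is a 1,3-dipolar cycloaddition of a nitrile oxide to an alkene.

Start with the left side. In `CC[C:2]#[N+:1][O-:7]` you see C2 carrying an ethyl group and joined by a triple bond to N1. N1 bears the positive formal charge, and O7, bound to N1, bears the negative one. In `CS[C:6]1=[CH:9]C(=O)C=CC1=O` you have a six-membered ring with two carbonyl groups. C6 carries a sulfur atom with its methyl group, C9 carries one hydrogen, and a double bond joins C6 to C9.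

Now read the right side, `CC[C:2]1=[N:1][O:7][C@@H:9]2C(=O)C=CC(=O)[C@:6]12SC`. Two bonds form, C2-C6 and O7-C9. You can trace the new five-membered ring through C2, N1, O7, C9 and C6, and you can see that it shares C6 and C9 with the six-membered ring. C6 then holds the sulfur, C2, C9 and a carbonyl carbon. C9 holds O7, C6, a carbonyl carbon and its hydrogen. C2-N1 is drawn triple on the left and double on the right, and C6-C9 drops to a single bond. The second ring double bond and both carbonyl groups are drawn alike on both sides.

The drawing leaves two things open, and you will want both answered as we go along the path from left to right. One convention holds for all that comes: unless something else is named, an energy here is an electronic energy at B3LYP-D3(BJ)/def2-SVP in the gas phase and a barrier is counted from the complex of the two partners. Another holds for the bonds: bond orders are Wiberg bond orders in the IAO basis.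

How high is the climb? The calculation gives a 19.2 kcal/mol barrier in electronic energy above the complex of the two partners at B3LYP-D3(BJ)/def2-SVP in the gas phase. Beside it stands a 20.5 kcal/mol barrier in electronic energy above the complex of the two partners at ωB97M-V/def2-TZVP//B3LYP-D3(BJ)/def2-SVP in the gas phase.

Where does the transition state lie? The transition state is reached at 43% of the stretch of the path in which the bonds change. And how would you class it, early or late? Early or late is judged here by the bond orders: on average the two forming bonds have come 35% of their way at the transition state (early under 40%, late over 60%), which makes it early; the place on the way, in per cent of the stretch, is a second measure.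

Now stay with the path as a whole. Along the path the bonds change in one stage. Look at C2 and C6, and at O7 and C9: once 49% of the stretch of the path in which the bonds change lies behind, the electronic energy at B3LYP-D3(BJ)/def2-SVP in the gas phase has come to 18.7 kcal/mol above the complex of the two partners; C2-C6 measures 2.04 Å (bond order 0.45), O7-C9 measures 2.07 Å (0.38). Keep your eye on C2-C6 and O7-C9 as the path goes on: once 96% of that stretch lies behind, the energy has come to -10.1 kcal/mol; C2-C6 measures 1.58 Å (bond order 0.91), O7-C9 measures 1.60 Å (0.83).

Then, from the point at 96% of that stretch the energy has 6.3 kcal/mol yet to fall to the minimum at the product end of the path. For the whole step you have a reaction energy of -16.4 kcal/mol in electronic energy between the minima at the two ends of the path at B3LYP-D3(BJ)/def2-SVP in the gas phase. With the geometries unchanged, a better level, ωB97M-V/def2-TZVP, gives this step a reaction energy of -26.7 kcal/mol.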